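Look at the reaction as drawn, `CC(=O)OC[C:2](=[CH2:3])[CH-:9][N+:6]#[C:1]C>>CC(=O)OC[C:2]1=[CH:9][N:6]=[C:1](C)[CH2:3]1`, and begin with the groups at its reacting atoms. What sits on C1? One methyl group, and a triple bond joins C1 to N6. N6 carries a formal positive charge and has C9 as its other neighbour. C9 bears one hydrogen and a formal negative charge. Next along the chain comes C2, which holds an acetoxymethyl group and a double bond to C3. C3 is a methylene end with two hydrogens.

The step drawn here, read from left to right, is a 1,5-electrocyclisation of a C-vinyl nitrile ylide.

What do you have in front of you? One molecule, and the labelled atoms run in an open chain from C1 through N6, C9 and C2 to C3. Which bond is new? C1-C3 forms, the one bond that forms here, and nothing breaks. C1 and C3 are the two ends of that chain, so it closes to a five-membered ring of C1, N6, C9, C2 and C3. How do the bonds inside the chain change? C2-C3 drops to a single bond, which leaves C3 as a ring methylene still bearing its two hydrogens. C9-C2 rises to a double bond, and C9 keeps its one hydrogen. C1-N6 drops to a double bond, and C1 keeps its methyl group. N6 now bears no substituent beyond its two ring neighbours. Where have the formal charges gone? The product shows none, neither on N6 nor on C9. And the acetoxymethyl group? It stays on C2, and none of its bonds is among those that change.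

Both barriers count from the reactant at its lowest located minimum, at B3LYP-D3(BJ)/def2-SVP, with geometries and harmonic frequencies of that level, as an ideal gas at 298.15 K and 1 atm; in this class one molecule passes through the saddle point. A Gibbs free energy of activation adds to the electronic barrier the changes in zero-point energy, thermal enthalpy and, times minus the temperature, entropy. A correction of -1.3 kcal/mol leads from 16.1 kcal/mol in electronic energy to 14.8 kcal/mol in free energy. One molecule keeps its translation and nearly all its rotation: the entropy term alone comes to -0.4 kcal/mol. In the 66 reactions counted for this class the median correction is +0.7 kcal/mol, four in five from -0.2 kcal/mol to +1.0 kcal/mol; here it lies under that range. For a further reaction of the class: its electronic barrier plus 0.7 kcal/mol, margin 0.9 kcal/mol: enough in at least four of five counted reactions. 16.1 kcal/mol plus 0.7 kcal/mol makes 16.8 kcal/mol; computed: 14.8 kcal/mol; the gap, 2.0 kcal/mol, lies outside the margin.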